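Let us begin with what the drawing gives us: `COC(OC)[N+:8]([C-:1](C)[CH:7]=[CH2:6])=[CH2:5]>>COC(OC)[N:8]1[C:1](C)=[CH:7][CH2:6][CH2:5]1`. N8 carries the formal positive charge and a dimethoxymethyl group, and it has a double bond to the methylene end C5. Its remaining neighbour, C1, carries the formal negative charge and a methyl group. C1 also holds a vinyl group, made up of C7 and the methylene end C6. The product as drawn holds a five-membered ring, and the dimethoxymethyl group and the methyl group both stay on it.

What has to change? C5-C6 forms. In the same step, N8-C5 drops to a single bond, C1-C7 rises to a double bond, and C7-C6 drops to a single bond.

As drawn, from left to right, this step is a 1,5-electrocyclisation of a C-vinyl azomethine ylide.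

So we have some questions on the board. How close are C5 and C6 at the saddle point? How far has the new bond come there? Does the charge on either end change on the way? And how high is the climb?

Charges are IAO charges and bond orders are Wiberg bond orders in the IAO basis, at B3LYP-D3(BJ)/def2-SVP. The optimised transition state has a C5-C6 distance of 2.52 Å at the transition state, and the ring in the product has a C5-C6 distance of 1.55 Å at the product end of the path. Turning to the bond orders, we find C5-C6 with a bond order of 0.41 at the transition state, and C5-C6 stands at 27% of its change in bond order. For the three neighbouring bonds, the calculation has N8-C5 with a bond order of 1.29, C1-C7 with a bond order of 1.46 and C7-C6 with a bond order of 1.48.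

Where does that place the saddle point between the two ends? The transition state is early, and the path runs in one stage.

What about the two carbons that join? We have C5 with a charge of -0.32 e at the reactant end of the path and C5 with a charge of -0.27 e at the transition state. Its partner shows C6 with a charge of -0.37 e at the reactant end of the path and C6 with a charge of -0.36 e at the transition state.

Now we can turn to the energies. Energies are given in free energy (harmonic, 1 M) at ωB97M-V/def2-TZVP//B3LYP-D3(BJ)/def2-SVP in the gas phase and a barrier is counted from the reactant at its lowest located minimum, unless something else is named. For the climb to the saddle point, the calculation gives a barrier of 7.1 kcal/mol in free energy (harmonic, 1 M) above the reactant at its lowest located minimum at ωB97M-V/def2-TZVP//B3LYP-D3(BJ)/def2-SVP in the gas phase.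

And where does the step end? We arrive at a reaction energy that comes to -50.5 kcal/mol in free energy (harmonic, 1 M) between the reactant and the product, each at its lowest located minimum at ωB97M-V/def2-TZVP//B3LYP-D3(BJ)/def2-SVP in the gas phase.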